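`C[N@@+:1](c1cccc(F)c1)([CH2:2][C:9]#[CH:8])[O-:5]`

The nitrogen N1 of `C[N@@+:1](c1cccc(F)c1)([CH2:2][C:9]#[CH:8])[O-:5]` carries four groups: a methyl group, a phenyl ring with fluorine meta to N1, the oxygen O5, and the methylene carbon C2 of a propargyl chain, whose alkyne links C9 to the terminal carbon C8. N1 bears a formal positive charge and O5 a formal negative charge. The product is `C[N:1](c1cccc(F)c1)[O:5][CH:8]=[C:9]=[CH2:2]`. The step drawn here, read from left to right, is a [2,3] shift of propargylamine N-oxides to O-allenyl hydroxylamines. C2 carries two hydrogens, C8 carries one, and C9 carries none. O5 bonds to the terminal alkyne carbon as C8-O5 forms, and C2-N1 breaks. C9-C2 rises to a double bond, and C8-C9 drops from a triple to a double bond. The three carbons make up an allene with C9 at its centre, C8 bonded to O5, and C2 as a methylene end. The product carries no formal charges, and N1 is bonded to three atoms, one of them O5. One level serves throughout, B3LYP-D3(BJ)/def2-SVP, and the energies are electronic; no structure was relaxed in a solvent model: each such model acts on the gas-phase geometries as they are; a barrier is counted from the reactant at its lowest located minimum. The barrier of this step is 12.5 kcal/mol in the gas phase, 14.7 kcal/mol in a conductor-like polarizable continuum model of acetonitrile, and the shift is +2.2 kcal/mol. In the class as counted, 36 steps, the median of the shifts is +2.7 kcal/mol, and +1.8 kcal/mol to +4.4 kcal/mol is the span of eight in ten; this step, itself counted, lies within that span. For a further step that belongs to this class, add 2.7 kcal/mol to the value in the gas phase, and the result estimates that step's barrier in the conductor-like model of acetonitrile, in most cases within 1.7 kcal/mol (so far does the span reach from its median); the margin is on the shift alone, not on how true the continuum model is; the margin of this class is larger than half of its median shift (1.7 kcal/mol against 2.7 kcal/mol): in eight of ten counted steps the barrier shifts the same way, by +1.8 kcal/mol at one end and +4.4 kcal/mol at the other, so the class gives the direction and not the size. On the present step 12.5 kcal/mol plus 2.7 kcal/mol comes out at 15.2 kcal/mol; the barrier computed in the conductor-like model of acetonitrile is 14.7 kcal/mol; the two lie 0.5 kcal/mol apart, inside the margin; had nothing been added, 2.2 kcal/mol would lie between the two.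

How often such an estimate holds was counted on some computed cases of the class; for further cases it may hold less often.

B3LYP-D3(BJ)/def2-SVP puts this step's gas-phase barrier too low: on the same geometries ωB97M-V/def2-TZVP gives 22.4 kcal/mol.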